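A: Start at the reactant end of the path, with the reaction as drawn: `Fc1cccc(/[N:5]=[CH:1]/[C:3](C(F)(F)F)=[N+:9]=[N-:8])c1>>Fc1cccc(-[n:5]2[n:8][n:9][c:3](C(F)(F)F)[cH:1]2)c1`.

B: Read me the left side.

A: It is an open chain of five atoms: N5, C1, C3, N9, N8. N5 carries the fluorinated aryl ring and is doubly bonded to C1. C1 carries one hydrogen and is singly bonded to C3. C3 carries the trifluoromethyl group and the diazo unit, with a formal positive charge on N9 and a formal negative charge on the terminal atom N8. Apart from the aryl ring, the left side has no ring.

B: Now the right side.

A: The product has a five-membered ring of three nitrogen atoms and two carbon atoms, with the aryl ring on one nitrogen and the trifluoromethyl group on one carbon. Going round it, N5 is bonded to C1, C1 to C3, C3 to N9, N9 to N8 and N8 to N5. C1 keeps its hydrogen.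

B: Name the new bond.

A: N5-N8 forms, joining the two ends of the chain. The new ring also contains N5-C1, C1-C3 and N9-N8.

A: As drawn, from left to right, this step is a ring closure of an alpha-diazoimine to a 1,2,3-triazole.

B: Then fix the terms for the walk along the path.

A: Unless the sentence names something else, read every energy as electronic energy at B3LYP-D3(BJ)/def2-SVP in the gas phase and every barrier as measured from the minimum at the reactant end of the path. Bond orders are Wiberg bond orders in the IAO basis.

B: Where does the transition state lie?

A: The transition state is reached at 28% of the stretch of the path in which the bonds change. Look there at the distance between N5 and N8: 28% of the way along the stretch of the path in which the bonds change, the electronic energy at B3LYP-D3(BJ)/def2-SVP in the gas phase lies 6.0 kcal/mol above the minimum at the reactant end of the path; N5-N8 measures 2.33 Å (bond order 0.28).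

B: How high is the barrier?

A: The calculation finds a barrier that comes to 6.0 kcal/mol above the minimum at the reactant end of the path, in electronic energy at B3LYP-D3(BJ)/def2-SVP in the gas phase. Beside it stands a barrier that comes to 8.7 kcal/mol above the minimum at the reactant end of the path, in electronic energy at ωB97M-V/def2-TZVP//B3LYP-D3(BJ)/def2-SVP in the gas phase. The path has a single stage.

B: How far has the bond change come at the transition state?

A: Judged by how far the bond change has come at the transition state, 19% (under 40% early, over 60% late), the transition state is early; the per cent of the stretch says where it lies on the way, which is another measure.

B: Where along the stretch is N5-N8 half changed?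

A: N5-N8 is half changed at 64% of the stretch of the path in which the bonds change.

B: Stay with N5-N8 and go on along the path.

A: For N5-N8, 97% of the way along the stretch of the path in which the bonds change, the electronic energy at B3LYP-D3(BJ)/def2-SVP in the gas phase lies 11.6 kcal/mol below the minimum at the reactant end of the path; N5-N8 measures 1.45 Å (bond order 1.12). At 97% of that stretch the path is not yet at its end: the energy there lies 7.7 kcal/mol above the minimum at the product end of the path. The step comes out with a reaction energy that comes to -19.3 kcal/mol between the minima at the two ends of the path, in electronic energy at B3LYP-D3(BJ)/def2-SVP in the gas phase.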